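The reaction as drawn is `[BH3-:7][NH3+:4].COC[C:9](c1ccccc1F)=[O:1]>>[BH2:7][NH2:4].COC[C@H:9](c1ccccc1F)[OH:1]`. In the ketone, the carbonyl carbon C9 carries O1, a methoxymethyl group and a phenyl ring with a fluorine on the ring carbon next to the point of attachment. In the other partner, B7 and N4 are joined to each other and each carries three hydrogens, with a formal negative charge on boron and a formal positive charge on nitrogen. H7 is one of the hydrogens on B7, and H4 is one of those on N4. Comparing the two sides of the drawing, H7-C9 and H4-O1 form, B7-H7 and H4-N4 break, and C9-O1 drops to a single bond. The alcohol on the right carries the former H7 on C9 and the former H4 on O1.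

The step drawn here, read from left to right, is a transfer of two hydrogens from an amine borane to a carbonyl group.

How high is the saddle point of this step, in which kind of energy, and counted from which zero? What follows is electronic energy at ωB97M-V/def2-TZVP on geometries from B3LYP-D3(BJ)/def2-SVP in the gas phase wherever nothing else is named, with each barrier counted from the separated molecules. On that footing the step has a barrier of 5.8 kcal/mol in electronic energy above the separated molecules at ωB97M-V/def2-TZVP//B3LYP-D3(BJ)/def2-SVP in the gas phase.

What happens once the vibrations enter? With zero-point energy included, the step has a barrier of 5.3 kcal/mol in electronic energy with zero-point energy above the separated molecules at ωB97M-V/def2-TZVP//B3LYP-D3(BJ)/def2-SVP in the gas phase. Enthalpy is the next kind, and for it the calculation finds a barrier of 4.3 kcal/mol in enthalpy above the separated molecules at ωB97M-V/def2-TZVP//B3LYP-D3(BJ)/def2-SVP in the gas phase.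

The free energy of activation is the free energy of the saddle point minus that of its starting point, at a stated temperature and standard state. The harmonic treatment yields a barrier of 17.4 kcal/mol in free energy (harmonic, 1 atm) above the separated molecules at ωB97M-V/def2-TZVP//B3LYP-D3(BJ)/def2-SVP in the gas phase. With the low modes treated after Grimme, the step carries a barrier of 17.5 kcal/mol in free energy (low modes after Grimme, 1 atm) above the separated molecules at ωB97M-V/def2-TZVP//B3LYP-D3(BJ)/def2-SVP in the gas phase. The standard state is the remaining choice. For the harmonic treatment, the change of standard state leads to a barrier of 15.5 kcal/mol in free energy (harmonic, 1 M) above the separated molecules at ωB97M-V/def2-TZVP//B3LYP-D3(BJ)/def2-SVP in the gas phase. For the Grimme treatment, the same change leads to a barrier of 15.6 kcal/mol in free energy (low modes after Grimme, 1 M) above the separated molecules at ωB97M-V/def2-TZVP//B3LYP-D3(BJ)/def2-SVP in the gas phase.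

Each of these barriers starts from the separated molecules. The two partners also form a complex, the minimum at the reactant end of the path, and this offers a second zero. Counted from that complex, the step has a barrier of 13.9 kcal/mol in electronic energy above the complex of the two partners at ωB97M-V/def2-TZVP//B3LYP-D3(BJ)/def2-SVP in the gas phase. The Grimme treatment, from the same zero, yields a barrier of 13.6 kcal/mol in free energy (low modes after Grimme, 1 atm) above the complex of the two partners at ωB97M-V/def2-TZVP//B3LYP-D3(BJ)/def2-SVP in the gas phase.

The path ends with a -16.8 kcal/mol reaction energy in electronic energy between the minima at the two ends of the path at ωB97M-V/def2-TZVP//B3LYP-D3(BJ)/def2-SVP in the gas phase. Its counterpart is a -15.3 kcal/mol reaction energy in electronic energy between the minima at the two ends of the path at B3LYP-D3(BJ)/def2-SVP in the gas phase.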